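Start with what sits on the reacting atoms, and keep the whole reaction in front of you: `COCC[S:2]C.C[C:4](=[O:1])[O:8][OH:5]>>COCC[S@:2](C)=[O:5].C[C:4]([OH:1])=[O:8]`. The step drawn here, read from left to right, is an oxidation of a sulfide or thiophene at sulfur by a peracid.

What does the sulfide `COCC[S:2]C` carry on its sulfur? S2 has two carbon neighbours: a methyl group on one side, and on the other a two-carbon chain that ends in a methoxy group. The methoxy oxygen lies two carbons away from S2, and none of its bonds changes in this step.

Now turn to the peracid `C[C:4](=[O:1])[O:8][OH:5]`. Its carbon C4 bears a methyl group, the doubly bonded O1 and the singly bonded O8. From O8 the chain runs on to O5, and O5 carries H5. So you have a peroxide link between O5 and O8, with the carbonyl carbon C4 on its O8 end.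

Which oxygen ends up on sulfur? It is O5, the one that holds the hydrogen: S2-O5 forms and O5-O8 breaks. And where does H5 go? O5-H5 breaks and H5-O1 forms, which takes the hydrogen from one oxygen of the peracid to another. That makes two bonds formed and two broken. Two further bonds change at C4: C4-O1 drops to a single bond, and O8-C4 rises to a double bond.

On the right, S2 bears O5 beside its methyl group and its chain, drawn with a defined configuration at sulfur, in `COCC[S@](C)=O`. In the carboxylic acid `C[C:4](=[O:8])[OH:1]`, C4 bears O8 as its carbonyl oxygen and O1 as its hydroxyl oxygen.

The geometries come from B3LYP-D3(BJ)/def2-SVP; the barriers, electronic energies in the gas phase, count from the separated molecules. From M06-2X/def2-TZVP to ωB97M-V/def2-TZVP this step's barrier goes from 18.8 kcal/mol to 15.8 kcal/mol: by -3.0 kcal/mol. Eight of ten of the 68 steps of its class computed alike show a move between -3.6 kcal/mol and -2.9 kcal/mol, with a median of -3.1 kcal/mol: this step lies inside that span. For a next step of this class computed alike: add the class's median to the barrier at M06-2X/def2-TZVP and allow for 0.5 kcal/mol: in eight of ten or more of these steps the sum lay that near the barrier at ωB97M-V/def2-TZVP. For this step the sum is 15.7 kcal/mol and the barrier at ωB97M-V/def2-TZVP 15.8 kcal/mol: 0.1 kcal/mol apart, within the allowance; without the median added the miss is 3.0 kcal/mol; this step is one of the 68 steps counted.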